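The reaction `COC(=O)O[C:3]1=[CH:2][CH:9]=[CH:6][C@@:8]1(C)[CH:1]=O>>COC(=O)O[C:3]1=[C:8](C)[C@H:6]([CH:1]=O)[CH:9]=[CH:2]1` asks for one new bond, C1-C6, and C1-C8 has to break. C1 is the formyl carbon: it starts on C8, the ring carbon that also carries the methyl group, and it ends on C6, the ring neighbour of C8. Both drawn structures hold a five-membered carbon ring, and the methyl carbonate group stays on C3. C6 keeps its hydrogen, and C8 ends with the methyl group as its one substituent. The double bonds of the ring are redrawn as well: C8-C3 rises to a double bond, C9-C2 rises to a double bond, C6-C9 drops to a single bond and C2-C3 drops to a single bond.

The step drawn here, read from left to right, is a [1,5]-sigmatropic shift of an acyl group around a cyclopentadiene ring.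

The saddle point of this step and the minima on both sides were optimised at B3LYP-D3(BJ)/def2-SVP in the gas phase, and every other level below is a single point on those structures. Two questions stand open. How high is the saddle point above the reactant? How far do that height and the energy of the whole step differ from level to level?

Unless the sentence names something else, read every energy as electronic energy at B3LYP-D3(BJ)/def2-SVP in the gas phase and every barrier as measured from the reactant at its lowest located minimum.

Passing from C8 to C6, C1 has to cross a barrier of 14.7 kcal/mol in electronic energy above the reactant at its lowest located minimum at B3LYP-D3(BJ)/def2-SVP in the gas phase. For the step as a whole, the calculation gives a -1.0 kcal/mol reaction energy in electronic energy between the reactant and the product, each at its lowest located minimum at B3LYP-D3(BJ)/def2-SVP in the gas phase.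

Now the single points, one functional after another. The first of them uses the basis set of the optimisation and yields a barrier of 14.5 kcal/mol in electronic energy above the reactant at its lowest located minimum at B3LYP/def2-SVP//B3LYP-D3(BJ)/def2-SVP in the gas phase, along with a -1.7 kcal/mol reaction energy in electronic energy between the reactant and the product, each at its lowest located minimum at B3LYP/def2-SVP//B3LYP-D3(BJ)/def2-SVP in the gas phase. Set against B3LYP-D3(BJ)/def2-SVP, B3LYP/def2-SVP//B3LYP-D3(BJ)/def2-SVP moves the barrier, counted from the reactant at its lowest located minimum, by 0.2 kcal/mol: the two values count as about the same; both barriers are in electronic energy in the gas phase.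

Next comes the same functional with a different basis set, which gives the saddle point a barrier of 13.9 kcal/mol in electronic energy above the reactant at its lowest located minimum at B3LYP/6-31G(d)//B3LYP-D3(BJ)/def2-SVP in the gas phase, and the whole step a -2.4 kcal/mol reaction energy in electronic energy between the reactant and the product, each at its lowest located minimum at B3LYP/6-31G(d)//B3LYP-D3(BJ)/def2-SVP in the gas phase. Set against B3LYP-D3(BJ)/def2-SVP, B3LYP/6-31G(d)//B3LYP-D3(BJ)/def2-SVP moves the barrier, counted from the reactant at its lowest located minimum, by 0.8 kcal/mol: the two values count as about the same; both barriers are in electronic energy in the gas phase.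

Another functional then enters, in two basis sets. With the first of these, the same structures carry a barrier of 14.4 kcal/mol in electronic energy above the reactant at its lowest located minimum at M06-2X/6-311+G(d,p)//B3LYP-D3(BJ)/def2-SVP in the gas phase, and the step comes out with a -0.8 kcal/mol reaction energy in electronic energy between the reactant and the product, each at its lowest located minimum at M06-2X/6-311+G(d,p)//B3LYP-D3(BJ)/def2-SVP in the gas phase. Set against B3LYP-D3(BJ)/def2-SVP, M06-2X/6-311+G(d,p)//B3LYP-D3(BJ)/def2-SVP moves the barrier, counted from the reactant at its lowest located minimum, by 0.3 kcal/mol: the two values count as about the same; both barriers are in electronic energy in the gas phase.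

The second basis set brings a barrier of 13.9 kcal/mol in electronic energy above the reactant at its lowest located minimum at M06-2X/def2-TZVP//B3LYP-D3(BJ)/def2-SVP in the gas phase, beside a -1.3 kcal/mol reaction energy in electronic energy between the reactant and the product, each at its lowest located minimum at M06-2X/def2-TZVP//B3LYP-D3(BJ)/def2-SVP in the gas phase. Set against B3LYP-D3(BJ)/def2-SVP, M06-2X/def2-TZVP//B3LYP-D3(BJ)/def2-SVP moves the barrier, counted from the reactant at its lowest located minimum, by 0.8 kcal/mol: the two values count as about the same; both barriers are in electronic energy in the gas phase.

One further functional remains, on the basis set of the optimisation again. The calculation finds a barrier of 15.4 kcal/mol in electronic energy above the reactant at its lowest located minimum at ωB97X-D/def2-SVP//B3LYP-D3(BJ)/def2-SVP in the gas phase, and with it a -1.0 kcal/mol reaction energy in electronic energy between the reactant and the product, each at its lowest located minimum at ωB97X-D/def2-SVP//B3LYP-D3(BJ)/def2-SVP in the gas phase. Set against B3LYP-D3(BJ)/def2-SVP, ωB97X-D/def2-SVP//B3LYP-D3(BJ)/def2-SVP moves the barrier, counted from the reactant at its lowest located minimum, by 0.7 kcal/mol: the two values count as about the same; both barriers are in electronic energy in the gas phase.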